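I start with the drawing. I take the ethyl member as drawn: `CC[N+:5](=[CH2:9])[O-:2].FC(F)(F)[CH:8]=[CH2:3]>>CC[N:5]1[CH2:9][CH2:3][C@@H:8](C(F)(F)F)[O:2]1`. N5 sits in the middle of the dipole. It is bonded to O2, which carries the negative charge, and to C9, a methylene end. N5 also carries the ethyl group. On the alkene, C8 carries the trifluoromethyl group and C3 is the methylene end. That alkene is the same in all four members.

Now the bonds. Two bonds form: C9-C3 and O2-C8. C9-N5 drops to a single bond. C3-C8 drops to a single bond. The reacting atoms form a ring of five atoms at the transition state. I check the product too: `CC[N:5]1[CH2:9][CH2:3][C@@H:8](C(F)(F)F)[O:2]1`. Its ring runs O2, N5, C9, C3, C8 and back to O2. The formal charges of the dipole are gone.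

What differs? One thing only: the group on N5. The cyclopropyl member has `[CH2:9]=[N+:5]([O-:2])C1CC1` as its nitrone. The (methoxycarbonyl)methyl member has `[CH2:9]=[N+:5]([O-:2])CC(=O)OC`. The phenyl member has `[CH2:9]=[N+:5]([O-:2])c1ccccc1`. The group sits on the middle atom of the dipole, and it forms no new bond. It stays on N5 in the product. I sort the four by the atom joined to N5. Ethyl and (methoxycarbonyl)methyl reach N5 through a methylene. Cyclopropyl and phenyl reach it through a ring carbon. The ester stands one carbon away from N5 in its member.

Now I ask what one would expect from the structures alone. The forecaster reasoned that the trifluoromethyl group would make the alkene electron-poor and that the height of the nitrone's filled orbital would govern the step. The forecaster argued that the nitrone's losses on the way to the transition state would count as well. An ethyl group should act as a plain donor with no conjugation to sacrifice. Cyclopropyl should sit just above ethyl because its bent bonds would conjugate a little with the nitrone and that gain would be partly lost at the transition state. The (methoxycarbonyl)methyl group was expected to withdraw density through its methylene and to weaken the match with the alkene. Phenyl should suffer most because it would conjugate fully with the nitrone and that delocalization would be disrupted as the dipole bends. The forecaster judged that the barriers would rise from ethyl through cyclopropyl and (methoxycarbonyl)methyl to phenyl.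

I want numbers now. Before any energy I fix the convention: the setting, unless another is named: electronic energy, ωB97M-V/def2-TZVP//B3LYP-D3(BJ)/def2-SVP, the gas phase, with a barrier measured from the separated molecules. The members are compared by their endo transition states, and the exo ones are left out. How high is each barrier? The blind forecast that the barriers would rise in the order the ethyl member, the cyclopropyl member, the (methoxycarbonyl)methyl member and the phenyl member does not hold: in rising order of the barrier in electronic energy above the separated molecules at ωB97M-V/def2-TZVP//B3LYP-D3(BJ)/def2-SVP in the gas phase: the phenyl member, 7.9 kcal/mol, and the (methoxycarbonyl)methyl member, 8.6 kcal/mol, about the same; the ethyl member, 11.0 kcal/mol; the cyclopropyl member, 13.4 kcal/mol. Across the group the calculation finds a range of 5.5 kcal/mol between the lowest and the highest value of the barrier in electronic energy above the separated molecules at ωB97M-V/def2-TZVP//B3LYP-D3(BJ)/def2-SVP in the gas phase in the series.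

Next I turn to the saddle points. I fix one further convention: bond orders are Wiberg bond orders in the IAO basis and charges are IAO charges, at B3LYP-D3(BJ)/def2-SVP. The transition state is early in all four members.

Lengths come next, one bond at a time. For the carbon-oxygen bond, in rising order of the length of O2-C8 at the transition state: the cyclopropyl member, 2.15 Å, and the ethyl member, 2.15 Å, and the (methoxycarbonyl)methyl member, 2.16 Å, about the same; the phenyl member, 2.21 Å. For the carbon-carbon bond, the optimised structures have a C9-C3 distance of 2.14 Å at the transition state of the ethyl member and a C9-C3 distance of 2.13 Å at the transition state of the cyclopropyl member. The other two have a C9-C3 distance of 2.13 Å at the transition state of the (methoxycarbonyl)methyl member and a C9-C3 distance of 2.15 Å at the transition state of the phenyl member.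

I look at the charge on the dipole's oxygen. One pair of structures carries a charge of -0.41 e on O2 at the transition state of the ethyl member and a charge of -0.41 e on O2 at the transition state of the cyclopropyl member. The other pair carries a charge of -0.42 e on O2 at the transition state of the (methoxycarbonyl)methyl member and a charge of -0.43 e on O2 at the transition state of the phenyl member. I check the methylene end of the dipole as well. There the first pair has a charge of -0.19 e on C9 at the transition state of the ethyl member and a charge of -0.19 e on C9 at the transition state of the cyclopropyl member. The second pair has a charge of -0.18 e on C9 at the transition state of the (methoxycarbonyl)methyl member and a charge of -0.18 e on C9 at the transition state of the phenyl member.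

I leave the saddle points and compare the two sides of the reaction. Now the reaction energy of each member, as the calculation gives it. In rising order of the reaction energy in electronic energy between the separate, relaxed molecules of the two sides at ωB97M-V/def2-TZVP//B3LYP-D3(BJ)/def2-SVP in the gas phase: the phenyl member, -39.3 kcal/mol; the (methoxycarbonyl)methyl member, -38.0 kcal/mol; the cyclopropyl member, -36.9 kcal/mol, and the ethyl member, -36.3 kcal/mol, about the same. Does the reaction energy go along with the barrier here? Among the four members, in every pair that differs in both, the lower barrier in electronic energy above the separated molecules at ωB97M-V/def2-TZVP//B3LYP-D3(BJ)/def2-SVP in the gas phase goes with the lower reaction energy between the separate, relaxed molecules of the two sides; in one further pair the barrier differs though the reaction energy does not.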